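In the reaction `N#C[C:8]#[N+:7][O-:4].CC(=O)O[C:6]1=[CH:9]CCC1>>CC(=O)O[C@:6]12CCC[C@H:9]1[O:4][N:7]=[C:8]2C#N`, the groups at the reacting atoms can be read off as drawn: a cyano group sits on C8 of one reactant, and an acetoxy group sits on C6 of the other. The step drawn here, read from left to right, is a 1,3-dipolar cycloaddition of a nitrile oxide to an alkene. The nitrile oxide `N#C[C:8]#[N+:7][O-:4]` is a short open chain: the cyano group, then C8, joined by a triple bond to N7, which carries a formal positive charge and is joined by a single bond to O4, which carries a formal negative charge and ends the chain. The alkene `CC(=O)O[C:6]1=[CH:9]CCC1` is a cyclopentenyl acetate: its ring holds five carbons, namely C6 and C9, joined by the double bond, and three methylene groups. C6 bears the acetoxy group through the ester oxygen, together with a ring methylene group; C9 bears one hydrogen and a ring methylene group. The labels pair the ends: C8 meets C6, the carbon with the acetoxy group, and O4 meets C9, the carbon with the hydrogen. Two bonds form, C8-C6 and O4-C9. C8-N7, a triple bond as drawn in the reactant, is a double bond in the product, and C6-C9 drops to a single bond. At the saddle point the reacting atoms form a ring of five atoms: C8, C6, C9, O4 and N7. The product `CC(=O)O[C@:6]12CCC[C@H:9]1[O:4][N:7]=[C:8]2C#N` has a new five-membered ring, fused to the carbocycle along C6-C9 and free of formal charges; C6 now bears C8 beside its acetoxy group, C9 bears O4 beside its hydrogen, and C8 keeps the cyano group. Gas phase, electronic energies, barriers from the separated molecules; the geometries come from B3LYP-D3(BJ)/def2-SVP. Between M06-2X/def2-TZVP and ωB97M-V/def2-TZVP this step's barrier moves by -3.8 kcal/mol: from 16.4 kcal/mol to 12.6 kcal/mol. That move has a median of -3.1 kcal/mol in its class (1,453 steps computed alike) and runs from -3.7 kcal/mol to -2.2 kcal/mol in eight of ten: this step lies under the lower end of that span. What to allow for on a next step of this class computed alike: 0.9 kcal/mol around the barrier at M06-2X/def2-TZVP with the class's median added, as in eight of ten or more of these steps. On this step itself 16.4 kcal/mol with the median added gives 13.3 kcal/mol, 0.7 kcal/mol from the 12.6 kcal/mol at ωB97M-V/def2-TZVP: within that allowance.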